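Let us stand at the reactant end, with the two molecules side by side and every bond still as drawn. On the left of the board we have `COC(=O)[CH:8]=[N+:9]=[N-:1]`, a chain in which C8 carries the ester group and is joined to N9, and N9 is joined to the terminal N1. On the right we have `C/[CH:7]=[CH:3]/C=O`, where C7 bears the methyl group and C3 bears the aldehyde group. The product is `COC(=O)[C@@H:8]1[N:9]=[N:1][C@H:3](C=O)[C@H:7]1C`, a five-membered ring.

We read the changes off the drawings. C8-C7 forms, and N1-C3 forms. C8-N9 drops to a single bond, and so does C7-C3. The reacting atoms C8, N9, N1, C3 and C7 make a ring of five atoms at the transition state.

Now we write our questions beside the drawing. Where along the path does the transition state lie? How high is it? Do the two new bonds close at one pace, or one after the other? And where do both stand when the changes are done?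

We need conventions to speak of any of this. For the energies, the level is B3LYP-D3(BJ)/def2-SVP in the gas phase and the energies are given in electronic energy, unless something else is named; a barrier is counted from the complex of the two partners. For the electronic bookkeeping, charges are IAO charges and bond orders are Wiberg bond orders in the IAO basis.

We walk along the path and stop at the top of the profile, looking at the two gaps that are to close, the carbon-carbon one at the methyl-bearing end of the alkene and the nitrogen-carbon one at the aldehyde-bearing end. In the calculation, at 38% of the stretch of the path in which the bonds change the electronic energy at B3LYP-D3(BJ)/def2-SVP in the gas phase is 17.9 kcal/mol above the complex of the two partners, with C8-C7 at 2.08 Å (bond order 0.45), N1-C3 at 2.40 Å (0.25). That stop is the saddle point itself, and the transition state comes at 38% of the stretch of the path in which the bonds change.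

How high is it, then? The path's own answer is a barrier of 17.9 kcal/mol in electronic energy above the complex of the two partners at B3LYP-D3(BJ)/def2-SVP in the gas phase. On the same geometry, the second method yields a barrier of 19.7 kcal/mol in electronic energy above the complex of the two partners at ωB97M-V/def2-TZVP//B3LYP-D3(BJ)/def2-SVP in the gas phase.

Next comes the question of pace. We have two new bonds on the board, and we want the sequence of their closing as the computed bond orders tell it. As for that sequence, along the path C8-C7 changes before N1-C3. To pin it to places on the path, we ask where each of the two passes its midpoint. The computed profile shows that C8-C7 is half changed at 40% of the stretch of the path in which the bonds change, while N1-C3 is half changed at 61% of that stretch.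

What remains is the product end. There we look at the same two contacts again, now as ring bonds of the drawn product, and at the energy relative to our starting complex. At the close of the walk, at 100% of the stretch of the path in which the bonds change the electronic energy at B3LYP-D3(BJ)/def2-SVP in the gas phase is 9.9 kcal/mol below the complex of the two partners, with C8-C7 at 1.56 Å (bond order 0.94), N1-C3 at 1.60 Å (0.89).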